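`O=[c:1]1[o:3][c:2](-c2cccc(-c3ccc(F)cc3)c2)[n:7][s:9]1`

On C2 of the reactant sits an aryl group: a phenyl ring, with a para-fluorophenyl group at the meta position to C2. On C1 sits a carbonyl oxygen, the one atom that C1 carries outside the ring. Within the ring, the neighbours of C2 are O3 and N7, and the neighbours of C1 are O3 and S9.

The reaction as drawn is `O=[c:1]1[o:3][c:2](-c2cccc(-c3ccc(F)cc3)c2)[n:7][s:9]1>>O=[C:1]=[O:3].Fc1ccc(-c2cccc([C:2]#[N+:7][S-:9])c2)cc1`. As drawn, from left to right, this step is a loss of carbon dioxide from a 1,3,4-oxathiazol-2-one to a nitrile sulfide.

What stands on the left? One molecule, `O=c1oc(-c2cccc(-c3ccc(F)cc3)c2)ns1`, whose heterocycle is five-membered: two carbons, one oxygen, one nitrogen and one sulfur.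

What stands on the right? Two separate molecules. One is carbon dioxide, `O=[C:1]=[O:3]`, made up of C1, O3 and the carbonyl oxygen, with both oxygens doubly bonded to C1. The other is the nitrile sulfide `Fc1ccc(-c2cccc([C:2]#[N+:7][S-:9])c2)cc1`, an open chain of C2, N7 and S9 with the aryl group on C2. Its drawing gives N7 a formal positive charge and S9 a formal negative charge.

Which bonds are gone, and which are new? No pair of atoms is bonded on the right that is unbonded on the left. C2-O3 breaks and S9-C1 breaks, and both of these bonds belong to the ring. C1-O3, a single bond in the ring, rises to a double bond in carbon dioxide. C2-N7 is double when the ring is drawn with localised bonds, and it is triple on the product side.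

A reaction energy is the difference between the separate, relaxed molecules of the two sides; the comparison is of electronic energies in the gas phase; the geometries come from B3LYP-D3(BJ)/def2-SVP and stay the same at both levels.

At B3LYP-D3(BJ)/def2-SVP this step's reaction energy is 14.8 kcal/mol; at ωB97M-V/def2-TZVP it is 22.0 kcal/mol: the reaction energy shifts by +7.2 kcal/mol.

In this class, with 261 steps counted, shifts run from +6.1 kcal/mol to +9.0 kcal/mol in eight cases of ten, with a median of +7.5 kcal/mol; among those counted, this step lies inside that span.

With a further step of this class in hand, its reaction energy at B3LYP-D3(BJ)/def2-SVP plus 7.5 kcal/mol stands for the one at ωB97M-V/def2-TZVP, allowing 1.5 kcal/mol, as far as that span reaches from the median; it is the shift's spread that the margin measures: how near either level comes to the true value is another matter.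

Worked on this step, 14.8 kcal/mol plus 7.5 kcal/mol makes 22.3 kcal/mol; the value computed at ωB97M-V/def2-TZVP is 22.0 kcal/mol; the two values lie 0.3 kcal/mol apart, inside the margin.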